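The forecaster pictured two ketenes joining head to tail in a single event. The drawn product holds a four-membered ring.

As drawn, from left to right, this step is a [2+2] cycloaddition of two ketenes to a 4-alkylidene beta-lactone (the diketene type).

Partner A is `CCC=[C:1]=[O:8]`, which bears C1 and O8, and partner B is `CO[C:4](C)=[C:9]=O`, which bears C4 and C9. Two bonds form, C4-C1 and C9-O8. C4-C9 drops to a single bond, and C1-O8 drops to a single bond. C4 carries the methoxy group and the methyl group, while C1 and C9 are the central carbons of their ketenes.

How long should each new contact be at the transition state? The forecaster reasoned that the methoxy and methyl groups would make C4 nucleophilic, but mistook the cause: C4 is the nucleophilic carbon because of donation from the ketene oxygen on C9. It expected C4 to attack the electrophilic central carbon C1 of partner A. O8 should then close onto C9, with the closure through oxygen lagging. The forecaster concluded that C4-C1 would look like a partly formed carbon-carbon bond. C9-O8 should stay clearly longer at that point.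

How high should the barrier be? The forecaster expected the donor groups on partner B to lower it. It reasoned that the loss of cumulene conjugation would still cost energy.

And what should the transition state look like? One bond should be advanced while the other should be only starting. The forecaster judged that such a geometry would resemble neither the reactants nor the product. It concluded that the transition state would be central.

Now to the calculation, and to the shape of the path. The path runs in one stage, and its saddle point has a single imaginary frequency of 380i cm-1. What moves in that mode? C4-C1 makes up 50% of the stretching of the two forming bonds in the imaginary mode, and C9-O8 makes up 50% of the stretching of the two forming bonds in the imaginary mode.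

How long is the carbon-carbon contact at the saddle point? The optimised structure has C4-C1 at 2.11 Å at the transition state. The forecast of 2.10 Å for C4-C1 is 0.01 Å shorter than the calculated value and counts as a hit. Then comes C4-C1 at 1.53 Å at the product end of the path.

And the contact between oxygen and carbon? The same structure has C9-O8 at 2.20 Å at the transition state. The forecast of 2.60 Å for C9-O8 is 0.40 Å longer than the calculated value. The path closes the ring with C9-O8 at 1.39 Å at the product end of the path.

Lengths are one measure of the saddle point, and bond orders are the next. Charges are IAO charges and bond orders are Wiberg bond orders in the IAO basis, at B3LYP-D3(BJ)/def2-SVP. How far have the bonds come? The two new bonds carry a C4-C1 bond order of 0.32 at the transition state and a C9-O8 bond order of 0.17. Beside them stand a C4-C9 bond order of 1.28 and a C1-O8 bond order of 1.61. C4-C1 has made 34% of its change in bond order, and C9-O8 has made 17% of its change in bond order. On average the two forming bonds stand at 25% of their change in bond order, and the computed structure has a synchronicity of 0.68 at the transition state. The blind forecast that the transition state would be central does not hold: the transition state is early.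

Which partner gives electrons, and which takes them up? Among the frontier orbitals, the calculation places the HOMO of partner B at -5.4 eV at B3LYP-D3(BJ)/def2-SVP and the LUMO of partner A at -1.0 eV at B3LYP-D3(BJ)/def2-SVP. The gap from the HOMO of partner A to the LUMO of partner B at B3LYP-D3(BJ)/def2-SVP, 4.8 eV, is larger than the gap from the HOMO of partner B to the LUMO of partner A at B3LYP-D3(BJ)/def2-SVP, 4.4 eV. At the saddle point, partner A has taken up 0.26 e of charge at the transition state, and partner B has given up 0.26 e of charge at the transition state.

What does the climb cost? Here the energies enter. What follows is enthalpy at PBE0-D3(BJ)/def2-TZVP on geometries from B3LYP-D3(BJ)/def2-SVP in the gas phase wherever nothing else is named, with each barrier counted from the complex of the two partners. Bending the two molecules into the geometry of the saddle point has its price: the electronic distortion energy of partner A at B3LYP-D3(BJ)/def2-SVP in the gas phase, 14.0 kcal/mol, and that of partner B, 14.3 kcal/mol, are about the same. The bent partners then meet with an electronic interaction energy of -15.2 kcal/mol between the two distorted partners at the transition state at B3LYP-D3(BJ)/def2-SVP in the gas phase. The 14.0 kcal/mol of electronic energy to distort partner A, the 14.3 kcal/mol of electronic energy to distort partner B and the electronic interaction energy of -15.2 kcal/mol between them add up to the barrier of 13.1 kcal/mol in electronic energy above the separated molecules at B3LYP-D3(BJ)/def2-SVP in the gas phase.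

What does the whole step deliver? The calculation closes it with a reaction energy in enthalpy between the minima at the two ends of the path at PBE0-D3(BJ)/def2-TZVP//B3LYP-D3(BJ)/def2-SVP in the gas phase that comes to -38.1 kcal/mol.

That leaves the height of the pass itself. The step has to cross a 17.2 kcal/mol barrier in enthalpy above the complex of the two partners at PBE0-D3(BJ)/def2-TZVP//B3LYP-D3(BJ)/def2-SVP in the gas phase. The blind forecast of 18.0 kcal/mol for the barrier in enthalpy above the complex of the two partners at PBE0-D3(BJ)/def2-TZVP//B3LYP-D3(BJ)/def2-SVP in the gas phase lies 0.8 kcal/mol over the calculated value and counts as a hit.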